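Here are the bonds to make and break in `CS[c:2]1ccc[c:5]([O:8][CH2:1][CH:10]=[CH2:6])[cH:7]1>>CS[C:2]1=CC=C[C:5](=[O:8])[C@H:7]1[CH2:6][CH:10]=[CH2:1]`: C7-C6 forms and O8-C1 breaks. What is attached to what at the start? The six-membered carbon ring carries two groups, a methylthio group on C2 and an allyl ether on C5, and C7 is the ring carbon between them, bearing a hydrogen. Trace the allyl chain out from the ring: C5, then O8, then the methylene carbon C1, then C10, then the terminal alkene carbon C6.

How are C6 and C7 related in the reactant? Count along the path from C7 through C5, O8, C1 and C10 to C6: that is six atoms, and its two ends are the atoms of the new bond. What happens to the allyl part? C10-C6 drops to a single bond and C1-C10 rises to a double bond. C1, which held the oxygen, ends as the terminal alkene carbon, and C6 ends on the ring.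

And the oxygen? C5-O8 rises to a double bond, and the ether oxygen becomes the ketone oxygen of `[CH2:1]=[CH:10][CH2:6][C@@H:7]1[C:5](=[O:8])C=CC=[C:2]1SC`. Now the ring: C7-C5 drops to a single bond and C2-C7 drops to a single bond. Count what C7 holds in the product: C2, C5, C6 and its hydrogen, all by single bonds. The methylthio group stays on C2, which carries one of the two carbon-carbon double bonds left in the ring of this cyclohexadienone.

At the saddle point, six of the seven labelled atoms form a ring, namely C7, C6, C10, C1, O8 and C5, in the shape of a boat, and C2-C7 lies outside it. How high is the barrier to all this?

Each number in a solvent rests on single points at the gas-phase geometries, in electronic energy at B3LYP-D3(BJ)/def2-SVP, and is set against the gas phase; the barrier is counted from the minimum at the reactant end of the path; up to 0.5 kcal/mol counts as about the same. The calculation finds a barrier of 35.3 kcal/mol in the gas phase. In acetonitrile the conductor-like model lowers the barrier by 1.7 kcal/mol and SMD lowers it by 1.2 kcal/mol. In toluene the conductor-like model lowers the barrier by 0.9 kcal/mol and SMD lowers it by 0.6 kcal/mol. Of the two solvents in the conductor-like model, acetonitrile gives the lower barrier, by 0.8 kcal/mol. By charge is meant the IAO charge. The labelled atoms are, as drawn, the ring carbons C2, C5 and C7, the oxygen O8 and the allyl carbons C1, C10 and C6, and at them C7-C6 forms, O8-C1 breaks, C5-O8 and C1-C10 rise to double bonds, and C10-C6, C7-C5 and C2-C7 drop to single bonds. At the transition state the labelled atoms bear 0.22 e more charge, signs aside, than at the reactant end of the path. Of every 100 steps computed alike whose labelled atoms bear over 0.10 e more charge, signs aside, at the transition state, acetonitrile in the conductor-like model lowers the barrier in 64, leaves it about the same in 20 and raises it in 16: this step is one of the 64 with the lower barrier; in SMD acetonitrile lowers this step's barrier.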